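`NC(C=O)[CH:3]=[O:4].[H][H]`

What happens when dihydrogen meets this amino compound with its two aldehyde groups, and how high is the barrier of that step?

Look at the drawing, and at what sits on and next to the reacting atoms. C3 is the carbon of an aldehyde group: it carries one hydrogen, a double bond to O4 and a single bond to the middle carbon of a three-carbon chain. That middle carbon bears an amino group and a second aldehyde group, which places both of them one atom away from C3. O4 carries nothing beyond its bond to C3. The partner is dihydrogen, Ha bonded to Hb, with no other atom. The step as drawn is `NC(C=O)[CH:3]=[O:4].[H][H]>>NC(C=O)[CH2:3][OH:4]`.

The class of this step gathers steps that start from two molecules, drawn from a public data set and recomputed at one level, in each of which, as here, a carbon-hydrogen bond forms, a hydrogen-oxygen bond forms, a hydrogen-hydrogen bond breaks and a carbon-oxygen double bond becomes a single bond. The sorting looks at the changing bonds and at which of them share an atom, at nothing beyond in the molecules; the members hold up to 9 non-hydrogen atoms.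

Now the bonds, read from the labels. One molecule of dihydrogen gives up both of its atoms to one carbon-oxygen pair: Ha-Hb breaks, C3-Hb forms and O4-Ha forms in the same step, while C3-O4 drops to a single bond. C3, O4, Ha and Hb make up a ring of four atoms at the saddle point. What is new in the product is a hydroxyl group on a methylene carbon: C3 bears Hb beside its original hydrogen, and O4 bears Ha.

One level throughout, B3LYP-D3(BJ)/def2-SVP, geometries and harmonic frequencies included; 298.15 K, ideal gases at 1 atm each; in this class two molecules meet at the saddle point; each barrier is taken from the separated molecules. From electronic to Gibbs free energy a barrier adds three changes: zero-point energy, thermal enthalpy, and entropy times minus the temperature. This step has an electronic barrier of 65.9 kcal/mol; in free energy it stands at 76.2 kcal/mol: a correction of +10.3 kcal/mol. +8.9 kcal/mol is the entropy term by itself: where two molecules moved and turned freely, one unit does so at the saddle point, and the rest has become vibration. 44 of this class's steps give a median correction of +8.9 kcal/mol; their middle four fifths span +8.0 kcal/mol to +10.2 kcal/mol; the step told here lies over that range. For a further step of the class: its electronic barrier plus 8.9 kcal/mol, margin 1.3 kcal/mol: enough in at least four of five counted steps. On this step the rule predicts 74.8 kcal/mol, the calculation finds 76.2 kcal/mol, 1.4 kcal/mol away, outside the margin.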